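`C/[N+:5]([O-:9])=[CH:4]/c1ccc(F)cc1.N#C[C:1]#[C:7]C#N>>C[N:5]1[O:9][C:7](C#N)=[C:1](C#N)[C@@H:4]1c1ccc(F)cc1`

`C/[N+:5]([O-:9])=[CH:4]/c1cccc(C#N)c1.N#C[C:1]#[C:7]C#N>>C[N:5]1[O:9][C:7](C#N)=[C:1](C#N)[C@@H:4]1c1cccc(C#N)c1`

The two reactions drawn here belong to one class: read from left to right, each is a 1,3-dipolar cycloaddition of a nitrone to an alkyne.

Same in the 4-fluorophenyl member and the 3-cyanophenyl member: the alkyne partner, a carbon-carbon triple bond C1-C7 with one cyano group on each of its two carbons. The nitrone core is the same too. N5 carries a methyl group and the formal positive charge, O9 is bonded to N5 and carries the formal negative charge, and N5 is double-bonded to C4, which holds one hydrogen and an aryl ring.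

Bond changes, shared by both members: C4-C1 forms and O9-C7 forms, so the nitrone's C4, N5 and O9 and the alkyne's two carbons close into a ring. No bond breaks outright. C4-N5 drops to a single bond. C1-C7, triple in the alkyne, is drawn double in the product.

The one thing changed is the aryl ring on C4. Note for later: C4 is a reacting atom, one end of the C4-C1 bond, so the changed group is attached directly to it. In the 4-fluorophenyl member, fluorine stands para to the ring carbon bonded to C4. In the 3-cyanophenyl member, a cyano group stands meta to that carbon.

Each product is a five-membered ring running N5, O9, C7, C1, C4 and back to N5. C1 and C7 each still hold a cyano group, N5 its methyl group, and C4 its hydrogen and aryl ring. The formal charges are gone.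

Both members' barriers are counted from the separated molecules; no structure is optimised anew for either level: the geometries are those of B3LYP-D3(BJ)/def2-SVP; the barriers are told in electronic energy, in the gas phase; gaps of 1.0 kcal/mol or less are left uncalled.

At B3LYP-D3(BJ)/def2-SVP the barrier is 3.4 kcal/mol for the 4-fluorophenyl member and 5.1 kcal/mol for the 3-cyanophenyl member: the two lie 1.7 kcal/mol apart, and the 4-fluorophenyl member has the lower barrier.

The barriers at ωB97M-V/def2-TZVP are 5.3 kcal/mol for the 4-fluorophenyl member and 7.1 kcal/mol for the 3-cyanophenyl member; the gap is 1.8 kcal/mol, and the lower barrier is the 4-fluorophenyl member's.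

The 4-fluorophenyl member's barrier moves by +1.9 kcal/mol from B3LYP-D3(BJ)/def2-SVP to ωB97M-V/def2-TZVP, the 3-cyanophenyl member's by +2.0 kcal/mol; taken as the 3-cyanophenyl member's barrier less the 4-fluorophenyl member's, the gap is +1.7 kcal/mol at B3LYP-D3(BJ)/def2-SVP and +1.8 kcal/mol at ωB97M-V/def2-TZVP, a move of 0.1 kcal/mol.

Over 258 counted pairs, made of 264 reactions of this class, a barrier's move has a median size of 4.9 kcal/mol, a gap's move one of 0.5 kcal/mol, and eight of ten gaps move by no more than 1.0 kcal/mol; among the 180 pairs with a called gap at B3LYP-D3(BJ)/def2-SVP the order is the same at ωB97M-V/def2-TZVP for 148, the other way round for 1 and too close to call for 31; this pair is one of those counted.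

When a further pair of the class is taken up, carry the gap over from B3LYP-D3(BJ)/def2-SVP to ωB97M-V/def2-TZVP unchanged and allow 1.0 kcal/mol, which covers eight cases of ten; against a gap's 0.5 kcal/mol, a barrier's own median move is 4.9 kcal/mol: twice as much or more; none of these numbers says how accurate either level is.

For this pair the gap's move is 0.1 kcal/mol: within the 1.0 kcal/mol of eight in ten; the pair's order holds: the 4-fluorophenyl member has the lower barrier at B3LYP-D3(BJ)/def2-SVP and at ωB97M-V/def2-TZVP.

How often such an estimate holds was counted on some computed cases of the class; for further cases it may hold less often.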